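The question is how high the barrier of the step `CCCC(C)(C)[C:9]#[CH:2].C[S:5][OH:3]>>CCCC(C)(C)[C:9](=[CH2:2])[S@:5](C)=[O:3]` stands and what its transition state looks like.

The forecaster thought at once of a cyclic flow of electrons around the reacting atoms. As drawn, from left to right, this step is a syn addition of a sulfenic acid to an alkyne over five centres, giving the vinyl sulfoxide. Partner A is `[CH:2]#[C:9]C(C)(C)CCC`, which bears C2 and C9, and partner B is `C[S:5][OH:3]`, which bears H3, O3 and S5. In partner A, C9 carries a quaternary carbon with two methyl groups and a propyl chain, and C2 is the terminal carbon of the triple bond. In partner B, S5 bears a methyl group and O3, and O3 bears H3. Two bonds form, C2-H3 and C9-S5, and one breaks, O3-H3.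

The forecaster reasoned that S5 would attack C9 through its lone pairs, while O3 would deliver its proton to C2. It argued that charge separation would stay limited, so no ionic intermediate should lie on the way. The forecaster reasoned that the quaternary neighbour of C9 should raise the barrier somewhat. The terminal C2 was expected to receive the small hydrogen with no difficulty. Sulfur on C9 should leave the developing negative character on C2, and the hydrogen transfer should handle that distribution well. The forecaster thought that the weakly electron-releasing alkyl group should make the alkyne a slightly better nucleophile toward the proton, and that this should offset part of the cost. From these effects the forecaster inferred a figure for the barrier above the complex. The forecaster pictured a central transition state. It reasoned that sulfur bonds are long, so the forming C9-S5 distance should stay well beyond its final value. It expected O3-H3 to be stretched yet unbroken at that point.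

What does the saddle point look like? The calculation locates it with a single imaginary frequency of 959i cm-1. C2-H3 makes up 53% of the stretching of the three forming and breaking bonds in the imaginary mode, and O3-H3 makes up 46% of the stretching of the three forming and breaking bonds in the imaginary mode. C9-S5 makes up 1% of the stretching of the three forming and breaking bonds in the imaginary mode.

The bond to sulfur comes to a C9-S5 distance of 1.86 Å at the product end of the path, and the saddle point has a C9-S5 distance of 2.43 Å at the transition state. The forecast of 2.45 Å for C9-S5 came out 0.02 Å too long, which counts as a hit. The hydroxyl bond starts from an O3-H3 distance of 0.98 Å at the reactant end of the path, and the optimised structure shows an O3-H3 distance of 1.17 Å at the transition state. The forecast of 1.20 Å for O3-H3 came out 0.03 Å too long, which counts as a hit. At the terminal carbon, the same structure has a C2-H3 distance of 1.43 Å, on the way to a C2-H3 distance of 1.10 Å at the product end of the path.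

By bond order is meant the Wiberg bond order in the IAO basis, by charge the IAO charge. How far has each bond come? The saddle point carries C2-H3 with a bond order of 0.38 at the transition state, C9-S5 with a bond order of 0.36 and O3-H3 with a bond order of 0.50. Between the two carbons of the former triple bond stands C2-C9 with a bond order of 2.35. C2-H3 has covered 39% of the way to its product bond order, and O3-H3 has covered 40% of the way to its product bond order. C9-S5 has covered 44% of the way to its product bond order. On average the three forming and breaking bonds stand at 41% of their change in bond order, with a synchronicity of 0.97 at the transition state. The blind forecast that the transition state would be central holds: the saddle point is central.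

Where do the energies stand? What follows is free energy (harmonic, 1 atm) at B3LYP-D3(BJ)/def2-SVP in the gas phase wherever nothing else is named, with each barrier counted from the complex of the two partners. The step as a whole has a reaction energy in free energy (harmonic, 1 atm) between the minima at the two ends of the path at B3LYP-D3(BJ)/def2-SVP in the gas phase that comes to -8.2 kcal/mol. Next comes the cost of distorting each partner. The electronic distortion energy of partner A at B3LYP-D3(BJ)/def2-SVP in the gas phase, 20.7 kcal/mol, and that of partner B, 19.8 kcal/mol, are about the same. Measured from the complex, the step faces a barrier of 17.5 kcal/mol in free energy (harmonic, 1 atm) above the complex of the two partners at B3LYP-D3(BJ)/def2-SVP in the gas phase. The blind forecast of 24.0 kcal/mol for the barrier in free energy (harmonic, 1 atm) above the complex of the two partners at B3LYP-D3(BJ)/def2-SVP in the gas phase came out 6.5 kcal/mol too high. A basis as small as def2-SVP describes oxidised sulfur poorly. This step's reaction energy is better taken from ωB97M-V/def2-TZVP, which on the same geometries gives -15.7 kcal/mol in free energy.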